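Take the two bonds that have to be made and broken in `C[C-:6]=[N+:3]=[CH:7][NH:1][CH3:9]>>[H]/[N:1]=[CH:7]/[N:3]=[C:6](C)[CH3:9]`: C9-C6 forms and C9-N1 breaks. You can read this off the labels. C9 is the carbon of a methyl group. In the reactant it stands on N1, and in the product it stands on C6, which then carries two methyl groups. What happens to the atoms in between? N1 and C6 are linked through C7 and N3, and the bonds along that link are redrawn as well: C7-N1 rises to a double bond and C7-N3 drops to a single bond.

Now count the charges. The reactant as drawn has a formal minus on C6 and a formal plus on N3, with double bonds from N3 to both C6 and C7. The product `[H]/[N:1]=[CH:7]/[N:3]=[C:6](C)[CH3:9]` has no formal charges, and N3 keeps its double bond to C6 alone. Are any atoms gained or lost? Count them and you will see that the two sides are isomers. N1 keeps its hydrogen, and C7 keeps its own.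

That leaves you with some open questions. How high is the barrier? Where along the path does the transition state lie? Do the two bonds change together or one after the other? And how many stages does the path have?

We need two conventions to set out. The level is B3LYP-D3(BJ)/def2-SVP in the gas phase and the energies are given in electronic energy, unless something else is named; a barrier is counted from the minimum at the reactant end of the path. Also, by bond order is meant the Wiberg bond order in the IAO basis, by charge the IAO charge.

Fix your eye on C9 and on its two partners, N1 and C6, and make a stop on the way up. 26% into the stretch of the path in which the bonds change, the electronic energy at B3LYP-D3(BJ)/def2-SVP in the gas phase stands at 49.7 kcal/mol above the minimum at the reactant end of the path; C9-C6 is 2.45 Å long (bond order 0.24), C9-N1 is 1.86 Å long (0.72).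

Where, then, does the transition state lie? The transition state comes at 37% of the stretch of the path in which the bonds change, and judged by how far the bond changes have come, the transition state is central.

How high is it? The climb comes out as a 53.5 kcal/mol barrier in electronic energy above the minimum at the reactant end of the path at B3LYP-D3(BJ)/def2-SVP in the gas phase, beside a 53.4 kcal/mol barrier in electronic energy above the minimum at the reactant end of the path at ωB97M-V/def2-TZVP//B3LYP-D3(BJ)/def2-SVP in the gas phase.

Now take the two bonds at C9 and ask about their timing: together, or one after the other? C9-N1 reaches half of its change at 37% of the stretch of the path in which the bonds change, and C9-C6 reaches half of its change at 44% of that stretch.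

And the number of stages? The path has a single stage.

Go on past the transition state now, and look once again at C9 and its two partners. 96% into the stretch of the path in which the bonds change, the electronic energy at B3LYP-D3(BJ)/def2-SVP in the gas phase stands at 1.6 kcal/mol below the minimum at the reactant end of the path; C9-C6 is 1.85 Å long (bond order 0.92), C9-N1 is 2.52 Å long (0.03).

At 96% of that stretch the path is not yet at its end: the energy there lies 37.4 kcal/mol above the minimum at the product end of the path. The calculation gives a reaction energy in electronic energy between the minima at the two ends of the path at B3LYP-D3(BJ)/def2-SVP in the gas phase that comes to -39.0 kcal/mol.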